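Student: How high is the barrier of this step, and does it have just one number?

Tutor: Start with the drawing: `COc1cccc([C:2](=[O:5])[CH:3]=[C:6]=[O:1])c1.CO[C:9]#[CH:4]>>COc1cccc(-[c:2]2[o:5][c:9](OC)[cH:4][c:6](=[O:1])[cH:3]2)c1`. On the left, an aryl ring with a methoxy group carries the carbonyl carbon C2, whose oxygen is O5. C2 is bonded to C3, and C3 to the ketene carbon C6, which bears O1. In the small partner, the methoxy group sits on C9, and C4 at the other end of the triple bond bears a hydrogen. O5-C9 forms and C6-C4 forms. The product as drawn holds a six-membered ring.

The step drawn here, read from left to right, is a [4+2] cycloaddition of an alpha-oxoketene with an alkyne to a 4H-pyran-4-one.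

From these structures the forecaster reasoned that C6 would be short of electrons and that the methoxy group would push electron density onto C4. It reasoned that the ketene would already be held in a reactive shape (a mistake, since this open-chain ketene can rotate about C2-C3) and that attack at its central carbon would be easy. For the energy of the whole step, the forecaster argued that two pi bonds would be traded for two new sigma bonds and that the new ring would gain delocalization. The forecaster concluded that the reaction energy should be strongly negative.

Now for the height of the climb, and a convention comes before any value. Unless something else is named, an energy here is an electronic energy at ωB97M-V/def2-TZVP on geometries from B3LYP-D3(BJ)/def2-SVP in the gas phase, and a barrier is counted from the separated molecules.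

For this saddle point the calculation finds a barrier in electronic energy above the separated molecules at ωB97M-V/def2-TZVP//B3LYP-D3(BJ)/def2-SVP in the gas phase that comes to 10.3 kcal/mol. The blind forecast of 13.0 kcal/mol for the barrier in electronic energy above the separated molecules at ωB97M-V/def2-TZVP//B3LYP-D3(BJ)/def2-SVP in the gas phase was 2.7 kcal/mol too high.

That answers your first question, so let us take the second. The saddle point stays one and the same in what comes now, and the value attached to it moves with the method and the medium. Side by side, the barrier in electronic energy above the separated molecules in the gas phase, always with the saddle point and the minima on both sides as optimised at B3LYP-D3(BJ)/def2-SVP, comes to 3.4 kcal/mol at B3LYP-D3(BJ)/def2-SVP, 6.8 kcal/mol at M06-2X/6-31G(d), 10.7 kcal/mol at M06-2X/def2-TZVP, 11.0 kcal/mol at ωB97X-D/def2-TZVP and 10.3 kcal/mol at ωB97M-V/def2-TZVP.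

Each of these can also be read as a shift against the method that made the geometries. Going from B3LYP-D3(BJ)/def2-SVP to M06-2X/6-31G(d)//B3LYP-D3(BJ)/def2-SVP, in electronic energy in the gas phase, raises the barrier, counted from the separated molecules, by 3.4 kcal/mol. Next, going from B3LYP-D3(BJ)/def2-SVP to M06-2X/def2-TZVP//B3LYP-D3(BJ)/def2-SVP, in electronic energy in the gas phase, raises the barrier, counted from the separated molecules, by 7.3 kcal/mol. Then, going from B3LYP-D3(BJ)/def2-SVP to ωB97X-D/def2-TZVP//B3LYP-D3(BJ)/def2-SVP, in electronic energy in the gas phase, raises the barrier, counted from the separated molecules, by 7.6 kcal/mol.

The medium comes last. For acetonitrile, going from the gas phase to a conductor-like polarizable continuum model of acetonitrile at B3LYP-D3(BJ)/def2-SVP, in electronic energy, raises the barrier, counted from the separated molecules, by 2.6 kcal/mol, and going from the gas phase to the SMD (solvation model based on density) continuum model of acetonitrile at B3LYP-D3(BJ)/def2-SVP, in electronic energy, raises the barrier, counted from the separated molecules, by 2.2 kcal/mol. For toluene, going from the gas phase to a conductor-like polarizable continuum model of toluene at B3LYP-D3(BJ)/def2-SVP, in electronic energy, raises the barrier, counted from the separated molecules, by 1.4 kcal/mol, and going from the gas phase to the SMD (solvation model based on density) continuum model of toluene at B3LYP-D3(BJ)/def2-SVP, in electronic energy, raises the barrier, counted from the separated molecules, by 1.2 kcal/mol.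

Finally, where the step leads. The path ends with a -63.7 kcal/mol reaction energy in electronic energy between the minima at the two ends of the path at ωB97M-V/def2-TZVP//B3LYP-D3(BJ)/def2-SVP in the gas phase. It also shows a -67.1 kcal/mol reaction energy in electronic energy between the minima at the two ends of the path at B3LYP-D3(BJ)/def2-SVP in the gas phase. The calculation also has a -68.4 kcal/mol reaction energy in electronic energy between the separate, relaxed molecules of the two sides at ωB97M-V/def2-TZVP//B3LYP-D3(BJ)/def2-SVP in the gas phase. The blind forecast of -65.0 kcal/mol for the reaction energy in electronic energy between the separate, relaxed molecules of the two sides at ωB97M-V/def2-TZVP//B3LYP-D3(BJ)/def2-SVP in the gas phase was 3.4 kcal/mol too high.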